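The forecaster thought of a pericyclic event on seeing the two structures of this step. The step as drawn is `C/[CH:1]=[C:6](O)\[C:8](C)=[C:7](/C)O>>C[C@@H:1]1[C:6](O)=[C:8](C)[C@:7]1(C)O`. On the left stands an open chain of four carbons, with double bonds between C1 and C6 and between C8 and C7. C1 bears one methyl group, C6 a hydroxyl group, C8 a methyl group, and C7 a methyl group and a hydroxyl group. On the right the two ends of that chain are joined, so a four-membered ring stands, made of C1, C6, C8 and C7. C7-C1 forms, C6-C1 drops to a single bond, C6-C8 rises to a double bond and C7-C8 drops to a single bond. Both hydroxyl groups stay on the carbons that carried them.

The forecaster reasoned that this was a thermal electrocyclic closure of a diene. It reasoned that a four-membered ring had to be built from an open conjugated chain. It expected the conjugation of the diene to be lost as well, and it expected the step to be uphill. The forecaster argued that the hydroxyl groups would offer no special electronic shortcut for a closure of this kind. It thought that the hydroxyl group on C6 would make the open form a little more comfortable by conjugation, and that the barrier would be a little higher for it than for a bare diene. The barrier should therefore stay in the range usual for closures of dienes to four-membered rings. The forecaster concluded that an uphill step should have a transition state that looks like the product. The chain ends should already be pyramidalising, and they should be fairly close. The forecaster judged that the transition state would be late. It expected C7-C1 at that point to be short of a full bond yet inside van der Waals contact.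

The calculation's account starts with the height of the climb. Throughout, barriers are counted from the minimum at the reactant end of the path; unless something else is named they are given in electronic energy, in the gas phase, at ωB97M-V/def2-TZVP//B3LYP-D3(BJ)/def2-SVP. On the geometries optimised at B3LYP-D3(BJ)/def2-SVP, the saddle point's and those of the minima on both sides, the barrier in electronic energy above the minimum at the reactant end of the path in the gas phase comes to 37.8 kcal/mol at B3LYP-D3(BJ)/def2-SVP, 41.6 kcal/mol at M06-2X/def2-TZVP and 39.7 kcal/mol at ωB97M-V/def2-TZVP; the blind forecast of 42.0 kcal/mol for the barrier in electronic energy above the minimum at the reactant end of the path at ωB97M-V/def2-TZVP//B3LYP-D3(BJ)/def2-SVP in the gas phase came out 2.3 kcal/mol too high. For the step as a whole the calculation has a reaction energy of 4.7 kcal/mol in electronic energy between the minima at the two ends of the path at ωB97M-V/def2-TZVP//B3LYP-D3(BJ)/def2-SVP in the gas phase.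

Turning to the bond that closes the ring, the path ends with C7-C1 measuring 1.59 Å at the product end of the path. The saddle point shows C7-C1 measuring 2.25 Å at the transition state; the forecast of 2.15 Å for C7-C1 came out 0.10 Å too short, which counts as a hit.

The look of the saddle point needs a scale, and here the bond orders are of Wiberg's kind, in the IAO basis and the charges are IAO charges, at B3LYP-D3(BJ)/def2-SVP. The charges on one end of the new bond are -0.24 e on C1 at the reactant end of the path and -0.24 e on C1 at the transition state. On the other end they are 0.23 e on C7 at the reactant end of the path and 0.27 e on C7 at the transition state. In the calculation, along the path the bonds change in one stage. The new bond shows a C7-C1 bond order of 0.43 at the transition state, and C7-C1 has covered 45% of the way to its product bond order. The other three bonds that change carry a C6-C1 bond order of 1.30, a C6-C8 bond order of 1.45 and a C7-C8 bond order of 1.24. The blind forecast that the transition state would be late does not hold: this is a central transition state.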